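The bonds to be made and broken carry their atom labels in the reaction as drawn, `Br/[CH:8]=[CH:5]/COC/[CH:3]=[CH:1]/[CH:7]=[CH2:9]>>Br[C@@H:8]1[CH2:9][CH:7]=[CH:1][C@@H:3]2COC[C@H:5]21`. As drawn, from left to right, this step is an intramolecular Diels-Alder reaction. The reactant is one open chain. Its diene is the run of four carbons from C9 through C7 and C1 to C3, with C9-C7 and C1-C3 drawn as double bonds and a methylene end at C9. A further double bond joins C8 to C5, and C8 carries the bromine. A tether of three atoms, a methylene, an ether oxygen and a second methylene, links C3 to C5. Bromine and tether stand on opposite sides of the C8-C5 double bond as drawn. The product is one bicyclic molecule with the same atoms. C9-C8 forms between the methylene end of the diene and the carbon bearing the bromine, and C3-C5 forms between the two carbons that hold the tether. C9-C7, C1-C3 and C8-C5 each drop to a single bond, C7-C1 rises to a double bond, and no single bond breaks. The bonds C9-C8 and C3-C5 close a six-membered ring of carbons, and the tether with C3-C5 closes a five-membered ring that holds the oxygen. The two rings share C3-C5. In the product as drawn, C3, C5 and C8 are stereocentres. In this class one molecule becomes another; the geometries, the harmonic frequencies and the energies all come from one level, B3LYP-D3(BJ)/def2-SVP in the gas phase; the two reaction energies told here are taken between the reactant and the product, each at its lowest located minimum, as the product side's energy less the reactant side's. The correction of this step is +4.0 kcal/mol: its reaction energy is -35.0 kcal/mol in electronic energy and -31.0 kcal/mol with zero-point energy. Zero-point energy is what vibrations hold even at absolute zero; no molecule is gained or lost here, so the correction reflects stiffer or softer vibrations, not more or fewer of them. Leaving the class aside and counting all 14,077 computed steps in which one molecule becomes another, none larger than 26 non-hydrogen atoms, the middle one of the corrections is 0.0 kcal/mol; four in five stay between -0.9 kcal/mol and +1.8 kcal/mol; where no class is known, nothing is added to the electronic reaction energy; keep a margin of 1.8 kcal/mol. Counting this class alone, 360 steps give a median correction of +4.1 kcal/mol, four in five between +3.6 kcal/mol and +4.6 kcal/mol; this step's own correction lies inside that range. On a further step of the class the estimate of the reaction energy with zero-point energy is its electronic reaction energy plus 4.1 kcal/mol, give or take 0.5 kcal/mol, that range's farthest reach from its median; the two margins come from how far the corrections scatter; the error of the level itself is in neither. On this step the coarser rule adds nothing: -35.0 kcal/mol against -31.0 kcal/mol computed, 4.0 kcal/mol apart, outside the coarser rule's margin of 1.8 kcal/mol. By the class's rule the estimate is -35.0 kcal/mol plus 4.1 kcal/mol, or -30.9 kcal/mol: a gap of 0.1 kcal/mol to the computed -31.0 kcal/mol, inside that rule's margin of 0.5 kcal/mol; here the class's rule comes nearer.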